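The groups next to the metal are the first thing to read in the step: `[Rh+2:1]<-1<-2<-3<-4([O:3]C(=[O:6])C(C)(C)C)(<-[n:5]5c(C)c(Cl)c(N6CC[C@H](C6)c6ccccc6)nc5-c5[cH:4]cccn5)<-[c-]5([c]4([c]1(C)[c]2(C)[c]53C)C)C>>[Rh+2:1]<-1<-2<-3<-4<-5(<-[O:3]=C(C(C)(C)C)[OH:6])([c:4]6cccnc6-c6nc(c(c(C)[n:5]65)Cl)N5CC[C@@H](c6ccccc6)C5)<-[c-]5([c]4([c]1(C)[c]2([c]35C)C)C)C`. The ligands on Rh1 at the start include pentamethylcyclopentadienyl and pivalate. A further group on Rh1 is a pyrimidine ring held through N5, and this ring also carries a methyl group, a chlorine atom and a pyrrolidine ring with a phenyl substituent. Arrows in the drawing mark ligand atoms that lend electrons to the metal, and arrows from neighbouring carbons stand for one side-on hold. The carbon beside N5 bears a pyridine ring, and C4 on that pyridine holds H4. O3 of the pivalate is bonded to Rh1, while O6 is the other oxygen of that group. The energies and geometries were produced by OrbMol v2, which is a neural network potential. In the drawing Rh1-C4 and H4-O6 form while C4-H4 breaks. The change drawn is a metalation of an aromatic carbon by rhodium, with the proton passed to a bound carboxylate. After the step, Rh1, N5 and C4 lie in one metallacycle, and the pivalate has become pivalic acid that stays on Rh1 through O3.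

How near does C4 stand to Rh1 before the bonds change? At the start C4 touches Rh1, though the drawing shows no bond. Rh1-C4 runs from 2.61 Å through 2.22 Å at the transition state to 2.03 Å. Does the hydrogen leave C4 before it reaches O6, or does it sit between the two at the saddle point? C4-H4 is 1.09 Å before the step and 1.32 Å in the transition state. H4-O6 passes from 1.33 Å in the transition state to 0.98 Å after the step. At the transition state the angle C4-H4-O6 comes to 165°. What happens to the two atoms that stay on the metal? Before the step Rh1-N5 is 2.12 Å, at the saddle point 2.12 Å, after the step 2.11 Å. Rh1-O3 moves from 2.05 Å through 2.10 Å in the transition state to 2.17 Å. What angles does the metal hold around C4? At the saddle point the angle N5-Rh1-C4 is 77°, after the step 78°. The angle O3-Rh1-C4 measures 101° at the saddle point.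

What does the step cost, and where does it end? OrbMol v2 was fitted to ωB97M-V/def2-TZVPD; a small network taught at this level on similar steps corrected its electronic energies. The whole carries one positive charge in all, and the counterion was left out. Gas-phase electronic energy is meant, measured from the starting minimum. The step has to climb a 5.8 kcal/mol barrier. One initial conformer lies behind the barrier. The end lies 10.5 kcal/mol below the start. The same profile gives 16.3 kcal/mol for the reverse step. The start is the form with one arm of the carboxylate free, and the cost of reaching it from the chelate is not counted. Electronic energies include no zero-point energy, while a hydrogen moves in this step. The other steps of the cycle were not calculated.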